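Along the step `c1coc(-c2c[c:5]([O:6][CH2:3][CH:8]=[CH2:4])[cH:1][cH:2][cH:7]2)n1>>C1=C(c2ncco2)[CH:7]=[CH:2][C@H:1]([CH2:4][CH:8]=[CH2:3])[C:5]1=[O:6]`, which bonds change, how high is the barrier, and where does the transition state lie?

Start at the reactant end of the path, `[CH2:4]=[CH:8][CH2:3][O:6][c:5]1[cH:1][cH:2][cH:7]c(-c2ncco2)c1`. The six-membered carbon ring carries O6 on C5, and O6 carries an allyl chain whose atoms run C3, C8, C4, with C3 as the methylene bound to oxygen and the double bond between C8 and C4. C1 is the ring carbon next to C5 and bears a hydrogen; C2 stands next to C1, and C7 next to C2. An oxazole ring sits on the ring carbon bonded to C7.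

In the product, `[CH2:3]=[CH:8][CH2:4][C@H:1]1[CH:2]=[CH:7]C(c2ncco2)=C[C:5]1=[O:6]`, C1 bears a hydrogen and the allyl chain, now bound through C4, and C5 bears O6 as a carbonyl oxygen. The carbon ring is still six-membered. The double bond of the chain now stands between C3 and C8.

From these two drawings one bond must form, C1-C4, and one must break, O6-C3. C5-O6 rises to a double bond, C3-C8 rises to a double bond, and C2-C7 rises to a double bond. C8-C4 drops to a single bond, C1-C5 drops to a single bond, and C1-C2 drops to a single bond.

As drawn, from left to right, this step is a Claisen-type [3,3]-sigmatropic rearrangement of an allyl vinyl or allyl aryl ether, sulfide or amine.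

At the transition state C1, C5, O6, C3, C8 and C4 form a ring of six atoms, and these six lie roughly as in the boat form of cyclohexane.

For the energies, the setting, unless another is named: electronic energy, B3LYP-D3(BJ)/def2-SVP, the gas phase, with a barrier measured from the minimum at the reactant end of the path. The charges are IAO charges and the bond orders are of Wiberg's kind, in the IAO basis.

The two bonds to watch are C1-C4 and O6-C3. The point at 49% of the stretch of the path in which the bonds change has an electronic energy at B3LYP-D3(BJ)/def2-SVP in the gas phase of 37.2 kcal/mol above the minimum at the reactant end of the path, with 2.33 Å for C1-C4 (bond order 0.28), 2.13 Å for O6-C3 (0.31).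

Where does the transition state lie? 55% of the stretch of the path in which the bonds change lies before the transition state. At the transition state the two forming and breaking bonds stand, on average, at 55% of their change in bond order; under 40% counts as early and over 60% as late, so it is central; the per cent of the stretch measures something else, the place on the way.

How high does the path go? The calculation gives a 37.4 kcal/mol barrier in electronic energy above the minimum at the reactant end of the path at B3LYP-D3(BJ)/def2-SVP in the gas phase. Right beside it stands a 44.5 kcal/mol barrier in electronic energy above the minimum at the reactant end of the path at ωB97M-V/def2-TZVP//B3LYP-D3(BJ)/def2-SVP in the gas phase.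

Do C1-C4 and O6-C3 change together or one after the other? Along the path C1-C4 lags behind O6-C3. Along the path the bonds change in one stage.

C1-C4 and O6-C3 are again the bonds to look at. The point at 74% of the stretch of the path in which the bonds change has an electronic energy at B3LYP-D3(BJ)/def2-SVP in the gas phase of 34.4 kcal/mol above the minimum at the reactant end of the path, with 2.02 Å for C1-C4 (bond order 0.60), 2.37 Å for O6-C3 (0.10).

At 74% of that stretch the path is not yet at its end: the energy there lies 23.2 kcal/mol above the minimum at the product end of the path. The step comes with a reaction energy of 11.2 kcal/mol in electronic energy between the minima at the two ends of the path at B3LYP-D3(BJ)/def2-SVP in the gas phase.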